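Start with what sits on the atoms that have to react. One reactant is `Fc1ccccc1[C:8]#[N+:1][S-:9]`, a chain of three atoms. C8 at one end carries an aryl ring with a fluorine on the ring carbon next to the point of attachment. N1 in the middle has the formal plus charge. S9 at the other end has the formal minus charge and bears nothing else. The other reactant is `OC[C:2]#[CH:4]`, a small alkyne with two different ends. C2 carries the hydroxymethyl group and C4 carries only a hydrogen.

Each end of the chain has to bond to one end of the alkyne, and that can happen in two ways. On the substituted carbon at carbon path, `Fc1ccccc1[C:8]#[N+:1][S-:9].OC[C:2]#[CH:4]>>OC[c:2]1[c:8](-c2ccccc2F)[n:1][s:9][cH:4]1`, C8-C2 forms and S9-C4 forms. That leads to `OCc1csnc1-c1ccccc1F`, where the carbon bearing the hydroxymethyl group stands right beside the carbon bearing the aryl ring, and the ring carbon with the hydrogen is bonded to sulfur. On the substituted carbon at sulfur path, `Fc1ccccc1[C:8]#[N+:1][S-:9].OC[C:2]#[CH:4]>>OC[c:2]1[s:9][n:1][c:8](-c2ccccc2F)[cH:4]1`, C8-C4 forms and S9-C2 forms. That leads to `OC[c:2]1[cH:4][c:8](-c2ccccc2F)[n:1][s:9]1`, where the hydroxymethyl group sits on the carbon bonded to sulfur, and C4 with its hydrogen stands between the two substituted carbons. Either product is a five-membered ring with sulfur and nitrogen side by side, and the two are isomers. Neither path breaks a bond outright: C8-N1 and C2-C4 stay on as bonds of the new ring. So the fork comes down to one question for anyone who wants one isomer: which end of the alkyne goes to sulfur?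

The forecaster reasoned that the hydroxymethyl group would push electrons only weakly. To the forecaster, the choice would come down to space and to the intrinsic preference of the three-atom chain. It thought that the aryl ring on C8 would sweep the room around the new bond at that end. It reasoned that the long, soft bond to sulfur would tolerate the substituent well. Putting the hydroxymethyl group next to C8 should force it into the region of the aryl ring. The forecaster expected that the substituted carbon at sulfur path would have the lower barrier.

Barriers are counted from the separated molecules; unless something else is named they are given in electronic energy, in the gas phase, at ωB97M-V/def2-TZVP//B3LYP-D3(BJ)/def2-SVP. The blind forecast that the substituted carbon at sulfur path would have the lower barrier does not hold: the barrier in electronic energy above the separated molecules at ωB97M-V/def2-TZVP//B3LYP-D3(BJ)/def2-SVP in the gas phase on the substituted carbon at carbon path, 10.2 kcal/mol, and that on the substituted carbon at sulfur path, 9.3 kcal/mol, are about the same.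

How far have the new bonds come at the top of each pass? Bond orders are Wiberg bond orders in the IAO basis, at B3LYP-D3(BJ)/def2-SVP. Take the path that joins C2 to C8. There C8-C2 has made 18% of its change in bond order at the transition state of the substituted carbon at carbon path, and S9-C4 has made 21% of its change in bond order. At the transition state of the substituted carbon at carbon path, S9-C4 and C8-C2 are about equally far along. Now the path that joins C2 to sulfur. C8-C4 has made 20% of its change in bond order at the transition state of the substituted carbon at sulfur path, and S9-C2 has made 17% of its change in bond order. Across the pair, the transition state is early in both paths. Side by side, the two paths are about the same in the mean share of their change in bond order that the two forming bonds have made and the synchronicity, all at the transition state.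

A chemist wanting one isomer looks straight at the gap between the two barriers. The barrier in electronic energy above the separated molecules at ωB97M-V/def2-TZVP//B3LYP-D3(BJ)/def2-SVP in the gas phase of the substituted carbon at sulfur path and that of the substituted carbon at carbon path lie 0.9 kcal/mol apart, which counts as about the same. The substituted carbon at sulfur path and the substituted carbon at carbon path lie too close to name a winner.

Now the two products, each a ring of the same atoms in a different order. The reaction energy in electronic energy between the separate, relaxed molecules of the two sides at ωB97M-V/def2-TZVP//B3LYP-D3(BJ)/def2-SVP in the gas phase on the substituted carbon at carbon path, -88.4 kcal/mol, and that on the substituted carbon at sulfur path, -88.7 kcal/mol, are about the same. A second pair of barriers stands beside the pair already given: the barrier in electronic energy above the separated molecules at B3LYP-D3(BJ)/def2-SVP in the gas phase on the substituted carbon at carbon path, 6.4 kcal/mol, and that on the substituted carbon at sulfur path, 5.6 kcal/mol, are about the same.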